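Let us begin with what the forecaster could see, and what it could not. It had the structures, the bonds that change, the level, the medium and the question. It had no energy, no length and no bond order from the calculation. You can sit in the same seat, so here is the reaction as drawn: `[CH2:9]=[N+:7]=[N-:4].COC(=O)c1ccc([C:2]#[CH:5])cc1>>COC(=O)c1ccc([C:2]2=[CH:5][N:4]=[N:7][CH2:9]2)cc1`. The step drawn here, read from left to right, is a 1,3-dipolar cycloaddition of a diazo compound to an alkyne. Partner A is `[CH2:9]=[N+:7]=[N-:4]`, which bears N4, N7 and C9, and partner B is `[CH:5]#[C:2]c1ccc(C(=O)OC)cc1`, which bears C2 and C5.

What can you read off the drawing? C9 is a methylene carbon, N7 stands in the middle of the chain, and N4 is the terminal nitrogen. On the other side, C5 is the end of the triple bond and carries a hydrogen, while C2 carries the aryl ring with the ester group para to it. Two bonds form, C9-C2 and N4-C5, and they close a five-membered ring. In that ring C9-N7 drops to a single bond, and C2-C5, a triple bond on the left, is drawn as a double bond.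

What did the forecaster make of this? The forecaster expected the barrier to come from the bending of both linear partners and from the loss of conjugation. It judged C9 to be the nucleophilic end of the dipole and N4 the electrophilic end. The forecaster reasoned that the ester group would concentrate electron deficiency at C5 and leave C2 the less electrophilic carbon. It concluded that joining C9 to C2 should pay a small penalty in the barrier.

And the forming bonds? The forecaster argued that this electronic mismatch would blunt any strong asynchronicity. It expected the two forming bonds to be close in length. C9-C2 should be a little shorter because the carbon end of the dipole should be the stronger nucleophile.

What of the look of the transition state? The forecaster assumed that both partners would be only modestly bent and that the forming bonds would still be long. The forecaster expected a strongly exothermic step. It concluded that the transition state should be central.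

Now turn to the calculation, and take the energies first. Energies are given in electronic energy at ωB97M-V/def2-TZVP//B3LYP-D3(BJ)/def2-SVP in the gas phase and a barrier is counted from the separated molecules, unless something else is named. Over the whole step the calculation gives a -56.5 kcal/mol reaction energy at ωB97M-V/def2-TZVP//B3LYP-D3(BJ)/def2-SVP in the gas phase, in electronic energy, between the separate, relaxed molecules of the two sides. What does it cost to bend the two molecules into shape? The electronic distortion energy of partner B at B3LYP-D3(BJ)/def2-SVP in the gas phase, 10.3 kcal/mol, is smaller than that of partner A, 17.5 kcal/mol. Against that cost stands an electronic interaction energy of -13.6 kcal/mol between the two distorted partners at the transition state at B3LYP-D3(BJ)/def2-SVP in the gas phase. How high is the climb, then? You have two barriers to look at. The first is a barrier of 14.3 kcal/mol at B3LYP-D3(BJ)/def2-SVP in the gas phase, in electronic energy, above the separated molecules. The second is a barrier of 17.1 kcal/mol at ωB97M-V/def2-TZVP//B3LYP-D3(BJ)/def2-SVP in the gas phase, in electronic energy, above the separated molecules. The blind forecast of 17.0 kcal/mol for the barrier in electronic energy above the separated molecules at ωB97M-V/def2-TZVP//B3LYP-D3(BJ)/def2-SVP in the gas phase proved 0.1 kcal/mol too low, which counts as a hit.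

Next come the lengths. Where do the new bonds end up? The product has C9-C2 at 1.50 Å at the product end of the path and N4-C5 at 1.42 Å. Now step back to the saddle point, where the optimised structure has C9-C2 at 2.26 Å at the transition state. The forecast of 2.30 Å for C9-C2 proved 0.04 Å too long, which counts as a hit. The carbon-nitrogen contact in the same structure comes in with N4-C5 at 2.27 Å. For that distance, the forecast of 2.35 Å for N4-C5 proved 0.08 Å too long, which counts as a hit.

How far has the electronic change gone at this point? The bond orders are of Wiberg's kind, in the IAO basis and the charges are IAO charges, at B3LYP-D3(BJ)/def2-SVP. The new contacts carry C9-C2 with a bond order of 0.30 at the transition state and N4-C5 with a bond order of 0.29. The old framework shows C9-N7 with a bond order of 1.33, C2-C5 with a bond order of 2.51 and N7-N4 with a bond order of 2.29. Charge has moved between the molecules as well: partner A has given up 0.12 e of charge at the transition state, and partner B has taken up 0.12 e of charge at the transition state. You can see that at a single atom, with C9 with a charge of -0.42 e at the reactant end of the path and C9 with a charge of -0.28 e at the transition state.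

What remains is the shape of the path. Along the path the bonds change in one stage. C9-C2 and N4-C5 are about equally far along at the transition state. In numbers, C9-C2 has covered 29% of the way to its product bond order at the transition state, and N4-C5 has covered 25% of the way to its product bond order. On average the two forming bonds stand at 27% of their change in bond order. The blind forecast that the transition state would be central does not hold: the transition state is early.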